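How do I work through this step from the drawing, and where does it end up?

Begin with the groups around the reacting atoms: `CC(=O)/[C:5](C)=[S+:7]/[O-:8].FC(F)(F)OC[C:3]#[CH:1]>>CC(=O)[C@@:5]1(C)[S:7][O:8][C:3](COC(F)(F)F)=[CH:1]1`. Partner A is `CC(=O)/[C:5](C)=[S+:7]/[O-:8]`, which bears C5, S7 and O8, and partner B is `[CH:1]#[C:3]COC(F)(F)F`, which bears C1 and C3. In partner A, C5 carries a methyl group and an acetyl group and is double-bonded to S7, which bears a formal positive charge and is joined to O8, which bears a formal negative one. In partner B, the alkyne end C1 carries a hydrogen, and C3 carries a methylene group with a trifluoromethoxy group on it. As drawn, from left to right, this step is a 1,3-dipolar cycloaddition of a sulfine (a thiocarbonyl oxide) to an alkyne. This sulfine has two forms, and this step starts from the one with the larger group on carbon across from the oxygen; its barrier and reaction energy count from that form alone.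

Now count the changes. Two bonds form, C5-C1 and O8-C3. C5-S7 drops to a single bond, and C1-C3 drops to a double bond. The product, `CC(=O)[C@]1(C)C=C(COC(F)(F)F)OS1`, holds a ring of five atoms.

Several things are open. Does the path stop at an intermediate? How long are the new bonds at the saddle point, and how far have they come? Which partner gives electrons? How high is the barrier?

Take the path. The path runs in one stage. The optimised transition state has C5-C1 at 2.15 Å and O8-C3 at 2.19 Å at the transition state, and it shows a single imaginary frequency of 434i cm-1. The two new bonds end at a C5-C1 distance of 1.51 Å at the product end of the path and an O8-C3 distance of 1.36 Å.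

How far has each bond come? For that question, charges are IAO charges and bond orders are Wiberg bond orders in the IAO basis, at B3LYP-D3(BJ)/def2-SVP. C5-C1 stands at 36% of its change in bond order at the transition state, and O8-C3 stands at 26% of its change in bond order. The two forming bonds have made 31% of their change in bond order on average, and the transition state is early.

Which partner gives electrons? Start from the frontier orbitals: the gap from the HOMO of partner A to the LUMO of partner B at B3LYP-D3(BJ)/def2-SVP, 7.3 eV, is larger than the gap from the HOMO of partner B to the LUMO of partner A at B3LYP-D3(BJ)/def2-SVP, 4.8 eV. Partner B has given up 0.05 e of charge at the transition state, and partner A has taken up 0.05 e of charge at the transition state.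

How high is the barrier? Unless the sentence names something else, read every energy as free energy (low modes after Grimme, 1 atm) at ωB97M-V/def2-TZVP on geometries from B3LYP-D3(BJ)/def2-SVP in the gas phase and every barrier as measured from the complex of the two partners. The calculation gives a barrier of 29.4 kcal/mol above the complex of the two partners, in free energy (low modes after Grimme, 1 atm) at ωB97M-V/def2-TZVP//B3LYP-D3(BJ)/def2-SVP in the gas phase.

And where does the step end? In the calculation, it ends with a -40.5 kcal/mol reaction energy between the minima at the two ends of the path, in free energy (low modes after Grimme, 1 atm) at ωB97M-V/def2-TZVP//B3LYP-D3(BJ)/def2-SVP in the gas phase.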